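A: Take the step as drawn: `FC(F)c1cc[c:2]([N:7]=[N+:9]=[N-:8])[n:5]c1>>FC(F)c1cc[c:2]2[n:7][n:9][n:8][n:5]2c1`. The azide group sits on C2, and the ring nitrogen N5 stands right next to C2. The difluoromethyl group sits on the ring carbon opposite C2.

B: Which bond has to form, then?

A: N5-N8 forms, and a new ring closes through C2, N7, N9, N8 and N5. The product as drawn has a five-membered ring fused to a six-membered ring, and the two formal charges of the azide group are gone. The step drawn here, read from left to right, is an azide-tetrazole ring closure.

B: Where do the structures of this step come from?

A: The saddle point and the minima on both sides were optimised at B3LYP-D3(BJ)/def2-SVP. Every other level here is a single point on those geometries.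

B: Then three questions stay open. How high is the barrier at the geometry's own level? How far does that number differ at the other levels? And which sign does the reaction energy take at each of them?

A: What follows is electronic energy at B3LYP-D3(BJ)/def2-SVP in the gas phase wherever nothing else is named, with each barrier counted from the reactant at its lowest located minimum.

B: Give me the shifts before any barrier, one level at a time.

A: Beginning with the level on the same basis set, set against B3LYP-D3(BJ)/def2-SVP, PBE0-D3(BJ)/def2-SVP//B3LYP-D3(BJ)/def2-SVP moves the barrier, counted from the reactant at its lowest located minimum, by 0.3 kcal/mol, which counts as about the same, both in electronic energy in the gas phase.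

B: And on the next basis set?

A: Here, set against B3LYP-D3(BJ)/def2-SVP, M06-2X/6-31G(d)//B3LYP-D3(BJ)/def2-SVP raises the barrier, counted from the reactant at its lowest located minimum, by 1.1 kcal/mol, both in electronic energy in the gas phase.

B: The last one?

A: For the remaining level, set against B3LYP-D3(BJ)/def2-SVP, ωB97X-D/6-311+G(d,p)//B3LYP-D3(BJ)/def2-SVP moves the barrier, counted from the reactant at its lowest located minimum, by 0.4 kcal/mol, which counts as about the same, both in electronic energy in the gas phase.

B: Now the barriers themselves, in that order, starting from the geometry's own level.

A: On its way to N5, N8 has to pass a barrier in electronic energy above the reactant at its lowest located minimum at B3LYP-D3(BJ)/def2-SVP in the gas phase that comes to 21.0 kcal/mol. The next single point gives the step a barrier in electronic energy above the reactant at its lowest located minimum at PBE0-D3(BJ)/def2-SVP//B3LYP-D3(BJ)/def2-SVP in the gas phase that comes to 21.3 kcal/mol. After that comes a barrier in electronic energy above the reactant at its lowest located minimum at M06-2X/6-31G(d)//B3LYP-D3(BJ)/def2-SVP in the gas phase that comes to 22.1 kcal/mol. The list closes with a barrier in electronic energy above the reactant at its lowest located minimum at ωB97X-D/6-311+G(d,p)//B3LYP-D3(BJ)/def2-SVP in the gas phase that comes to 20.6 kcal/mol.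

B: That leaves the two ends of the step, the azide on one side and the fused rings on the other. What stands between them?

A: The geometry's own level assigns the step a reaction energy of 2.1 kcal/mol in electronic energy between the separate, relaxed molecules of the two sides at B3LYP-D3(BJ)/def2-SVP in the gas phase. Taking the levels in the same order, the step then carries a reaction energy of -2.2 kcal/mol in electronic energy between the separate, relaxed molecules of the two sides at PBE0-D3(BJ)/def2-SVP//B3LYP-D3(BJ)/def2-SVP in the gas phase. Next comes a reaction energy of -4.2 kcal/mol in electronic energy between the separate, relaxed molecules of the two sides at M06-2X/6-31G(d)//B3LYP-D3(BJ)/def2-SVP in the gas phase. The remaining single point gives a reaction energy of -2.3 kcal/mol in electronic energy between the separate, relaxed molecules of the two sides at ωB97X-D/6-311+G(d,p)//B3LYP-D3(BJ)/def2-SVP in the gas phase.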